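Let us look at the step as drawn: `CC(C)(C)/[N:5]=[CH:1]/[N:4](C)[C:9](C)=O>>CC(C)(C)[N:5]([C:9](C)=O)/[CH:1]=[N:4]/C`. On the left, N5 carries a tert-butyl group, and C1 carries one hydrogen and stands between the two nitrogens. N4 carries a methyl group and the acetyl group, whose carbonyl carbon is C9. On the right, the acetyl group is bonded to N5, and N4 keeps its methyl group.

The step drawn here, read from left to right, is a 1,3-shift of an acyl group between the two nitrogens of an amidine.

At C9, C9-N5 forms and C9-N4 breaks. Between the nitrogens, N4-C1 rises to a double bond and C1-N5 drops to a single bond.

How high is the saddle point that joins these two structures? And once we have a number, what kind of energy is it, and from which zero do we count it?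

Unless something else is named, an energy here is an electronic energy at ωB97M-V/def2-TZVP on geometries from B3LYP-D3(BJ)/def2-SVP in the gas phase, and a barrier is counted from the reactant at its lowest located minimum. On that footing we write down a barrier in electronic energy above the reactant at its lowest located minimum at ωB97M-V/def2-TZVP//B3LYP-D3(BJ)/def2-SVP in the gas phase that comes to 39.8 kcal/mol.

Now we walk through the kinds of energy, one at a time. The next entry on the board is a barrier in electronic energy with zero-point energy above the reactant at its lowest located minimum at ωB97M-V/def2-TZVP//B3LYP-D3(BJ)/def2-SVP in the gas phase that comes to 37.9 kcal/mol.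

The enthalpy of activation is the enthalpy of the transition state minus that of the reactant. For our saddle point, the calculation places beside it a barrier in enthalpy above the reactant at its lowest located minimum at ωB97M-V/def2-TZVP//B3LYP-D3(BJ)/def2-SVP in the gas phase that comes to 37.8 kcal/mol.

Then we pass to free energy, where we have a barrier in free energy (harmonic, 1 atm) above the reactant at its lowest located minimum at ωB97M-V/def2-TZVP//B3LYP-D3(BJ)/def2-SVP in the gas phase that comes to 38.3 kcal/mol. The treatment of the low modes is the next question, and here we write a barrier in free energy (low modes after Grimme, 1 atm) above the reactant at its lowest located minimum at ωB97M-V/def2-TZVP//B3LYP-D3(BJ)/def2-SVP in the gas phase that comes to 38.2 kcal/mol. Written as a shift, going from electronic energy to free energy (low modes after Grimme, 1 atm) at B3LYP-D3(BJ)/def2-SVP in the gas phase lowers the barrier, counted from the reactant at its lowest located minimum, by 1.6 kcal/mol.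

The standard state is the last item on this list. We note a barrier in free energy (harmonic, 1 M) above the reactant at its lowest located minimum at ωB97M-V/def2-TZVP//B3LYP-D3(BJ)/def2-SVP in the gas phase that comes to 38.3 kcal/mol. Beside it goes a barrier in free energy (low modes after Grimme, 1 M) above the reactant at its lowest located minimum at ωB97M-V/def2-TZVP//B3LYP-D3(BJ)/def2-SVP in the gas phase that comes to 38.2 kcal/mol.

From where do we start the count? Every entry so far starts at the reactant at its lowest located minimum. The minimum at the reactant end of the path is a starting point of its own, and from there we have a barrier in electronic energy above the minimum at the reactant end of the path at ωB97M-V/def2-TZVP//B3LYP-D3(BJ)/def2-SVP in the gas phase that comes to 36.4 kcal/mol.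

Where does the step lead? The path ends with a 5.9 kcal/mol reaction energy in electronic energy between the minima at the two ends of the path at ωB97M-V/def2-TZVP//B3LYP-D3(BJ)/def2-SVP in the gas phase. We also note a 6.3 kcal/mol reaction energy in electronic energy between the minima at the two ends of the path at B3LYP-D3(BJ)/def2-SVP in the gas phase.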